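The bonds at stake in `CO[C:1]1=[CH:7][C@H:4]2[O:5][C:3](=O)[C@@H:11]1[C:10](C)=[C:2]2Br>>CO[c:1]1[cH:7][cH:4][c:2](Br)[c:10](C)[cH:11]1.O=[C:3]=[O:5]` are C11-C3 and C4-O5: both break in the same step, and no bond forms between atoms that were apart. In the reactant, C4 and C11 each carry one hydrogen and are joined by three links: through C7 and C1, through C2 and C10, and through O5 and C3. The link through O5 and C3 is a cyclic ester, with O5 as its ring oxygen and C3 as its carbonyl carbon. The two links through carbon each hold one double bond, C1-C7 and C10-C2. C1 bears a methoxy group and stands next to C11; C7 bears a hydrogen and stands next to C4. C10 bears a methyl group and stands next to C11; C2 bears a bromine atom and stands next to C4. The ring of carbons through C1, C7, C4, C2, C10 and C11 emerges as a benzene ring, in which C4 and C11 each bear their hydrogen and nothing else. The unit that leaves is carbon dioxide: O5-C3 rises to a double bond, beside the carbonyl oxygen already on C3. This reaction's class has a card (a summary in numbers, counted over reactions of one class), which rests on 47 reactions of our own computing; each is, as drawn, a retro-Diels-Alder loss of carbon dioxide from the bicyclic adduct of a 2-pyrone and an alkyne; these reactions all start from the adduct of 2-pyrone, or a 2-pyrone with one group at position 3, 4, 5 or 6, and a disubstituted alkyne; each holds 11 to 15 non-hydrogen atoms in all. The setting: electronic energy, ωB97M-V/def2-TZVP//B3LYP-D3(BJ)/def2-SVP, the gas phase; a barrier is measured from the minimum at the reactant end of the path. On the card the middle eight tenths of the barriers run from 16.9 kcal/mol to 21.3 kcal/mol, around a median of 19.2 kcal/mol. As an estimate for a member left out, the median of the others has a mean absolute error of 1.9 kcal/mol; for 68% of the members it lies within two kcal/mol. For this reaction the estimate, the median of the other members, is 19.3 kcal/mol. Computed for this reaction itself, the barrier is 18.3 kcal/mol. That lies inside the span of the card's middle eight tenths. 1.0 kcal/mol too high: so the estimate came out, a miss smaller than the card's mean error of 1.9 kcal/mol. At the saddle point, C11-C3 measures 1.67 Å to 1.81 Å in eight of ten of the card's reactions, 1.74 Å by the card's estimate and 1.71 Å in the calculation; C4-O5 measures 1.88 Å to 1.96 Å in eight of ten of the card's reactions, 1.93 Å by the card's estimate and 1.96 Å in the calculation.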